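A: Here is the step: `[OH+]=[C:7]([CH:1]=[CH2:6])/[CH:4]=[CH:9]/[c:3]1ccccc1>>O[C:7]1=[CH:4][C@@H:9]([c:3]2ccccc2)[CH2:6][CH+:1]1`. Start with the reactant. C7 is the central carbon and bears an oxygen that carries one hydrogen and the formal positive charge. C1 and C4 are both bonded to C7, and each carries one hydrogen. C1 is double-bonded to C6, a methylene end. C4 is double-bonded to C9, and C9 bears the phenyl group through C3.

B: The two outer carbons of that chain are C6 and C9, one with two hydrogens and the other with a phenyl group and one hydrogen. What does the product look like?

A: It is drawn as `O[C:7]1=[CH:4][C@@H:9]([c:3]2ccccc2)[CH2:6][CH+:1]1`. Apart from the phenyl group, the product has a ring of five carbon atoms. C6-C9 forms, and this new bond closes the ring through C7, C1, C6, C9 and C4. C6-C1 drops to a single bond, and C4-C9 drops to a single bond as well, while C4-C7 rises to a double bond. The formal positive charge is drawn on C1, and the oxygen on C7 is now a neutral hydroxyl group. C9 is drawn as a stereocentre, and C6 is now a methylene group inside the ring.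

B: One bond forms and none breaks. That leaves three things open. How high is the barrier, where does the transition state lie, and does the path stop at any intermediate between its two ends?

A: For the path, what follows is electronic energy at B3LYP-D3(BJ)/def2-SVP in the gas phase wherever nothing else is named, with each barrier counted from the minimum at the reactant end of the path. Bond orders are Wiberg bond orders in the IAO basis.

B: The atoms to watch are C6 and C9. Where do they stand on the climb?

A: In the calculation, at 26% of the stretch of the path in which the bonds change the electronic energy at B3LYP-D3(BJ)/def2-SVP in the gas phase is 16.5 kcal/mol above the minimum at the reactant end of the path, with C6-C9 at 2.39 Å (bond order 0.15).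

B: Now look at the top of the climb. Where on the path is it?

A: The transition state lies at 58% of the stretch of the path in which the bonds change, and judged by how far the bond changes have come, the transition state is central.

B: And how high is it?

A: The step has a barrier of 24.7 kcal/mol in electronic energy above the minimum at the reactant end of the path at B3LYP-D3(BJ)/def2-SVP in the gas phase. Beside that stands a barrier of 21.4 kcal/mol in electronic energy above the minimum at the reactant end of the path at ωB97M-V/def2-TZVP//B3LYP-D3(BJ)/def2-SVP in the gas phase.

B: Does anything interrupt the path between the two ends?

A: The path runs in one stage.

B: Then look at the new ring close to the product end. Where do C6 and C9 stand there?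

A: Close to that end, at 98% of the stretch of the path in which the bonds change the electronic energy at B3LYP-D3(BJ)/def2-SVP in the gas phase is 16.2 kcal/mol above the minimum at the reactant end of the path, with C6-C9 at 1.57 Å (bond order 0.93).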